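Look at the board with me: `C/[N:6]=[CH:2]/[CH:7]=[C:4](/c1ccncc1)[O:8][C:9](C)=O>>C[N:6](/[CH:2]=[CH:7]\[C:4](c1ccncc1)=[O:8])[C:9](C)=O`. The forecaster thought at once of the acetyl carbon C9 moving from the enol oxygen O8 to the imine nitrogen N6 along the chain. The step drawn here, read from left to right, is a 1,5-shift of an acyl group from oxygen to nitrogen.

Now read the drawing yourselves. N6 carries a methyl group and is double-bonded to C2. C2 is joined to C7, C7 is double-bonded to C4, and C4 carries the pyridine ring and O8. O8 carries the acetyl group. What has to change? N6-C9 forms and O8-C9 breaks. Along the chain, N6-C2 drops to a single bond, C2-C7 rises to a double bond, C7-C4 drops to a single bond and C4-O8 rises to a double bond.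

What would you expect from the structures alone? The forecaster reasoned that the nitrogen lone pair would attack C9 and that O8 would leave as the oxygen of a ketone. The forecaster pictured a tetrahedral-like C9 at the transition state, with a partial bond to each neighbour. It reasoned that the forming bond to nitrogen would be longer than the breaking bond to oxygen. The forecaster argued that the geometric reorganization should make the transition state central. A neutral nitrogen with no external assistance would need to climb a barrier, and the forecaster reasoned from that to a figure.

So what does the calculation say? First the energies: barriers are counted from the reactant at its lowest located minimum; unless something else is named they are given in free energy (low modes after Grimme, 1 atm), in the gas phase, at ωB97M-V/def2-TZVP//B3LYP-D3(BJ)/def2-SVP. The step as a whole comes with a reaction energy of -6.7 kcal/mol in free energy (low modes after Grimme, 1 atm) between the separate, relaxed molecules of the two sides at ωB97M-V/def2-TZVP//B3LYP-D3(BJ)/def2-SVP in the gas phase. How high is the climb? The calculation gives a 12.5 kcal/mol barrier in free energy (low modes after Grimme, 1 atm) above the reactant at its lowest located minimum at ωB97M-V/def2-TZVP//B3LYP-D3(BJ)/def2-SVP in the gas phase. The blind forecast of 23.0 kcal/mol for the barrier in free energy (low modes after Grimme, 1 atm) above the reactant at its lowest located minimum at ωB97M-V/def2-TZVP//B3LYP-D3(BJ)/def2-SVP in the gas phase lies 10.5 kcal/mol over the calculated value.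

Now go to the saddle point itself, which has a single imaginary frequency of 317i cm-1. What moves in that mode? N6-C9 makes up 81% of the stretching of the two forming and breaking bonds in the imaginary mode, and O8-C9 makes up 19% of the stretching of the two forming and breaking bonds in the imaginary mode.

Take the bond to nitrogen. The optimised structures give N6-C9 measuring 1.41 Å at the product end of the path and N6-C9 measuring 1.85 Å at the transition state. The forecast of 1.90 Å for N6-C9 is 0.05 Å longer than the calculated value and counts as a hit.

Turn to the bond to oxygen, where the same path offers O8-C9 measuring 1.38 Å at the reactant end of the path and O8-C9 measuring 1.55 Å at the transition state. The forecast of 1.72 Å for O8-C9 is 0.17 Å longer than the calculated value.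

How far have the bonds come by this point? You need the definitions for that: the charges are IAO charges and the bond orders are of Wiberg's kind, in the IAO basis, at B3LYP-D3(BJ)/def2-SVP. For the two bonds at C9, the saddle point has an N6-C9 bond order of 0.45 at the transition state and an O8-C9 bond order of 0.68. Along the chain you find an N6-C2 bond order of 1.65 and a C2-C7 bond order of 1.24. Then come a C7-C4 bond order of 1.50 and a C4-O8 bond order of 1.21.

What about the charges at the two ends of the shift? The nitrogen has a charge of -0.27 e on N6 at the reactant end of the path and a charge of -0.18 e on N6 at the transition state. The oxygen has a charge of -0.33 e on O8 at the reactant end of the path and a charge of -0.37 e on O8 at the transition state.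

Now put the bond orders on a scale. N6-C9 has made 41% of its change in bond order, and O8-C9 has made 31% of its change in bond order. For the pair the calculation reports a synchronicity of 0.85 at the transition state, and on average the two forming and breaking bonds stand at 36% of their change in bond order at the transition state. The blind forecast that the transition state would be central does not hold: the saddle point is early.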